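`C[C:1]1=[CH:4][C:7](=O)[C@:2]1(C)C(F)(F)F`

C2 carries a methyl group and a trifluoromethyl group, and it is bonded to both C1 and the carbonyl carbon C7. C1 carries the other methyl group and is double-bonded to C4, a carbon with one hydrogen, and C4 is bonded to C7. The reaction as drawn is `C[C:1]1=[CH:4][C:7](=O)[C@:2]1(C)C(F)(F)F>>C/[C:1]([CH:4]=[C:7]=O)=[C:2](/C)C(F)(F)F`. The starting material holds a ring of four carbons, and the molecule on the right has no ring.

The step drawn here, read from left to right, is an electrocyclic ring opening of a cyclobutenone to a vinylketene.

Reading across the arrow, C7-C2 breaks, C1-C2 rises to a double bond, C7-C4 rises to a double bond and C4-C1 drops to a single bond. The methyl groups and the trifluoromethyl group stay on their carbons, and the carbonyl oxygen stays on C7. Several numbers can all be called the barrier of this one saddle point. Which number is meant when someone quotes it? What happens to it as each correction goes on? Where does the count begin, and where does the step land?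

The level is ωB97M-V/def2-TZVP//B3LYP-D3(BJ)/def2-SVP in the gas phase and the energies are given in electronic energy, unless something else is named; a barrier is counted from the reactant at its lowest located minimum. Bare electronic energy comes first, and the saddle point stands at a barrier of 31.3 kcal/mol in electronic energy above the reactant at its lowest located minimum at ωB97M-V/def2-TZVP//B3LYP-D3(BJ)/def2-SVP in the gas phase. Zero-point energy comes next, and the calculation has a barrier of 29.7 kcal/mol in electronic energy with zero-point energy above the reactant at its lowest located minimum at ωB97M-V/def2-TZVP//B3LYP-D3(BJ)/def2-SVP in the gas phase. Going from electronic energy to electronic energy with zero-point energy at B3LYP-D3(BJ)/def2-SVP in the gas phase lowers the barrier, counted from the reactant at its lowest located minimum, by 1.6 kcal/mol.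

The enthalpy of activation is the enthalpy of the saddle point minus the enthalpy of the reactant, with the zero-point energy and the thermal energy of the molecule included. For this step the computed value is a barrier of 29.7 kcal/mol in enthalpy above the reactant at its lowest located minimum at ωB97M-V/def2-TZVP//B3LYP-D3(BJ)/def2-SVP in the gas phase. Going from electronic energy to enthalpy at B3LYP-D3(BJ)/def2-SVP in the gas phase lowers the barrier, counted from the reactant at its lowest located minimum, by 1.6 kcal/mol.

Free energy is the next entry, with a barrier of 29.1 kcal/mol in free energy (harmonic, 1 atm) above the reactant at its lowest located minimum at ωB97M-V/def2-TZVP//B3LYP-D3(BJ)/def2-SVP in the gas phase. Going from electronic energy to free energy (harmonic, 1 atm) at B3LYP-D3(BJ)/def2-SVP in the gas phase lowers the barrier, counted from the reactant at its lowest located minimum, by 2.2 kcal/mol. A separate treatment of the low modes brings a barrier of 29.5 kcal/mol in free energy (low modes after Grimme, 1 atm) above the reactant at its lowest located minimum at ωB97M-V/def2-TZVP//B3LYP-D3(BJ)/def2-SVP in the gas phase.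

Then comes the standard state. The harmonic treatment gives a barrier of 29.1 kcal/mol in free energy (harmonic, 1 M) above the reactant at its lowest located minimum at ωB97M-V/def2-TZVP//B3LYP-D3(BJ)/def2-SVP in the gas phase. The Grimme treatment has a barrier of 29.5 kcal/mol in free energy (low modes after Grimme, 1 M) above the reactant at its lowest located minimum at ωB97M-V/def2-TZVP//B3LYP-D3(BJ)/def2-SVP in the gas phase.

Where does the count begin? The path has a minimum at its reactant end, a starting point of its own, and from there the calculation has a barrier of 31.3 kcal/mol in electronic energy above the minimum at the reactant end of the path at ωB97M-V/def2-TZVP//B3LYP-D3(BJ)/def2-SVP in the gas phase.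

The step has a reaction energy of 4.9 kcal/mol in electronic energy between the minima at the two ends of the path at ωB97M-V/def2-TZVP//B3LYP-D3(BJ)/def2-SVP in the gas phase. It also has a reaction energy of 3.1 kcal/mol in electronic energy between the minima at the two ends of the path at B3LYP-D3(BJ)/def2-SVP in the gas phase.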